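The bonds to be made in `C/[CH:1]=[N+:9](/C)[O-:4].c1ccc([N:7]=[C:8]=[S:5])cc1>>C[C@H:1]1[N:9](C)[O:4]/[C:8](=[N:7]\c2ccccc2)[S:5]1` are C1-S5 and O4-C8, each a new link between the two molecules. The bonds that give way are double bonds: C1-N9 drops to a single bond, and S5-C8 drops to a single bond. On the left, C1 carries a methyl group and one hydrogen and is doubly bonded to N9. N9 carries a second methyl group and O4, with a formal positive charge on N9 and a formal negative charge on O4. In the partner molecule C8 is the central carbon, doubly bonded to S5 and to N7, and N7 carries the phenyl group. C1 and O4 are the two ends of the chain C1, N9, O4, and S5 and C8 are neighbours, so the two new bonds close a five-membered ring of C1, N9, O4, C8 and S5. As drawn in the product, N7 stands outside that ring, doubly bonded to C8. The step drawn here, read from left to right, is a 1,3-dipolar cycloaddition of a nitrone to an isothiocyanate. This way round at the carbon-sulfur double bond is one of several ways in which these two partners could add: at either double bond of the isothiocyanate group, and either way round at each; calculation alone does not settle which way such partners take in an experiment.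

The saddle point and the minima on both sides were optimised at B3LYP-D3(BJ)/def2-SVP, in the gas phase. At the saddle point, five of the six labelled atoms form a ring, and N7-C8, a bond that changes only in its computed order, lies outside it. Every other level here is a single point on those geometries. How high does the saddle point stand at each level? How much energy lies between the two sides of the step? And by how much does each barrier shift from one level to the next? For what comes next, unless something else is named, barriers are counted from the separated molecules and given in electronic energy, in the gas phase, at B3LYP-D3(BJ)/def2-SVP.

The geometry's own level assigns the step a barrier of 8.0 kcal/mol in electronic energy above the separated molecules at B3LYP-D3(BJ)/def2-SVP in the gas phase. Of the single points, the first assigns it a barrier of 15.6 kcal/mol in electronic energy above the separated molecules at B3LYP/6-31G(d)//B3LYP-D3(BJ)/def2-SVP in the gas phase. The second assigns it a barrier of 15.7 kcal/mol in electronic energy above the separated molecules at ωB97X-D/def2-TZVP//B3LYP-D3(BJ)/def2-SVP in the gas phase.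

Now the two ends of the path, the separated partners and the ring product `C[C@@H]1S/C(=N/c2ccccc2)ON1C`. The geometry's own level places between them a reaction energy that comes to -13.5 kcal/mol in electronic energy between the separate, relaxed molecules of the two sides at B3LYP-D3(BJ)/def2-SVP in the gas phase. The first single point gives a reaction energy that comes to -7.2 kcal/mol in electronic energy between the separate, relaxed molecules of the two sides at B3LYP/6-31G(d)//B3LYP-D3(BJ)/def2-SVP in the gas phase. The second gives a reaction energy that comes to -13.1 kcal/mol in electronic energy between the separate, relaxed molecules of the two sides at ωB97X-D/def2-TZVP//B3LYP-D3(BJ)/def2-SVP in the gas phase.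

What remains is the shift of the barrier against the geometry's own level. For the first single point, in electronic energy in the gas phase, the change from B3LYP-D3(BJ)/def2-SVP to B3LYP/6-31G(d)//B3LYP-D3(BJ)/def2-SVP raises the barrier, counted from the separated molecules, by 7.6 kcal/mol. For the second, in electronic energy in the gas phase, the change from B3LYP-D3(BJ)/def2-SVP to ωB97X-D/def2-TZVP//B3LYP-D3(BJ)/def2-SVP raises the barrier, counted from the separated molecules, by 7.7 kcal/mol.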